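Start with the groups on the reacting atoms in `C[C:4](=[O:3])[N-:1][N+:7]#[C:6]c1ccncc1>>C[c:4]1[o:3][c:6](-c2ccncc2)[n:7][n:1]1`. On the left, C4 carries a methyl group and a doubly bonded O3, and it is joined to N1, which bears the formal negative charge. N1 is joined to N7, which bears the formal positive charge. N7 is triply bonded to C6, and C6 carries the pyridine ring. The atoms O3, C4, N1, N7 and C6 thus form an open chain with O3 and C6 at its ends.

As drawn, from left to right, this step is a ring closure of an N-acyl nitrile imine to a 1,3,4-oxadiazole.

The right side has a new five-membered ring and no formal charges. Its atoms run O3, C6, N7, N1, C4 and back to O3. The methyl group stays on C4 and the pyridine ring stays on C6. C6-O3 forms, so O3, with C4 as its one neighbour on the left, has two neighbours on the right, and the chain closes. C6 has two neighbours on the left, N7 and the pyridine ring, and three on the right. N1 keeps C4 and N7 as its neighbours on both sides. N1-C4 rises to a double bond and C4-O3 drops to a single bond. C6-N7 is triple on the left and double on the right.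

To follow these bonds along the path, two conventions come in. For the bonds, by bond order is meant the Wiberg bond order in the IAO basis, by charge the IAO charge. For the energies, the level is B3LYP-D3(BJ)/def2-SVP in the gas phase and the energies are given in electronic energy, unless something else is named; a barrier is counted from the minimum at the reactant end of the path.

C6 and O3 are the atoms to look at, and at 25% of the stretch of the path in which the bonds change the electronic energy at B3LYP-D3(BJ)/def2-SVP in the gas phase is 6.0 kcal/mol above the minimum at the reactant end of the path, with C6-O3 at 2.35 Å (bond order 0.19).

How high is the barrier on this path? The calculation finds a barrier of 6.0 kcal/mol in electronic energy above the minimum at the reactant end of the path at B3LYP-D3(BJ)/def2-SVP in the gas phase. Beside it stands a barrier of 4.4 kcal/mol in electronic energy above the minimum at the reactant end of the path at ωB97M-V/def2-TZVP//B3LYP-D3(BJ)/def2-SVP in the gas phase.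

Where does the transition state lie? The transition state comes at 28% of the stretch of the path in which the bonds change.

How far has the bond change come at that point? Judged by how far the bond change has come at the transition state, 16% (under 40% early, over 60% late), the transition state is early; the per cent of the stretch says where it lies on the way, which is another measure.

Where on the path does C6-O3 reach the midpoint of its change? C6-O3 is half changed at 62% of the stretch of the path in which the bonds change. The path runs in one stage.

Back to C6 and O3 once more, the two atoms that the new bond joins: at 96% of the stretch of the path in which the bonds change the electronic energy at B3LYP-D3(BJ)/def2-SVP in the gas phase is 23.5 kcal/mol below the minimum at the reactant end of the path, with C6-O3 at 1.48 Å (bond order 0.98). At 96% of that stretch the path is not yet at its end: the energy there lies 10.1 kcal/mol above the minimum at the product end of the path. The step has a -33.6 kcal/mol reaction energy in electronic energy between the minima at the two ends of the path at B3LYP-D3(BJ)/def2-SVP in the gas phase. B3LYP-D3(BJ)/def2-SVP puts this step's reaction energy too high: on the same geometries ωB97M-V/def2-TZVP gives -43.0 kcal/mol.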